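How high is the barrier for the ring closure drawn here?

Start with the drawing: `N(C[CH:2]=[CH2:6])(C(c1ccncc1)=O)c1c(N(CC)CC)ccc(C(F)(F)F)[c:9]1>>FC(F)(c1[c:9]2c(c(N(CC)CC)cc1)N(C[C@H:2]2[CH2:6])C(=O)c1ccncc1)F`. On the left, C9 is the radical carbon of the aryl ring. One of its two ring neighbours carries the trifluoromethyl group, and the other carries the amide nitrogen. The ring carbon next along from that nitrogen-bearing carbon holds a diethylamino group. The amide nitrogen bears a carbonyl group attached to a pyridine ring, and it also bears the allyl group, in which a methylene links the nitrogen to C2. C2 is double-bonded to the terminal carbon C6. One bond forms, C2-C9, and C6-C2 drops to a single bond. On the right, the radical centre sits on C6, outside the new ring.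

Read left to right, the step is a five-membered ring closure by an aryl radical on an allyl group.

The forecaster reasoned that the radical would be very reactive because it would trade a weak pi bond for a strong bond between an aryl carbon and an alkyl carbon. It expected an early transition state with a long forming bond. The forecaster thought the short tether would tighten that bond slightly. The forecaster assumed that the reactant would be folded suitably for closure, and that this would add no large cost to the barrier. Some cost should remain from an imperfect angle of approach.

Now look at the saddle point, where the calculation yields C2-C9 of length 2.35 Å at the saddle point. The forecast of 2.32 Å for C2-C9 was 0.03 Å too short. The alkene bond comes next, with C6-C2 of length 1.32 Å at the start of the path and C6-C2 measuring 1.34 Å in the transition structure. The closed ring then shows a C2-C9 distance of 1.53 Å at the path's product end and C6-C2 measuring 1.49 Å at the product end of the path.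

That brings us to your question. The measure is gas-phase electronic energy, from the path's first minimum. Both geometries and energies were computed with OrbMol v2 (a neural network potential). For this closure the computation shows a 3.3 kcal/mol barrier. The blind forecast of 5.5 kcal/mol for the barrier was 2.2 kcal/mol too high. Closing the ring gives a reaction energy that comes to -33.5 kcal/mol from start to end of the path. The path was traced from one starting conformer. The potential mimics ωB97M-V/def2-TZVPD.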